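Here is my step: `[Au+:5]<-1(<-[P](C(C)C)(C(C)C)C(C)C)<-[C:4](#[CH:3]1)CN[C:1](=[O:2])c1c2CC[C@H](c2n[nH]1)CCC>>[Au:5](<-[P](C(C)C)(C(C)C)C(C)C)/[CH:3]=[C:4]1\C[NH+]=[C:1](c2c3c(n[nH]2)[C@@H](CC3)CCC)[O:2]1`. Behind both geometries and energies stands OrbMol v2, which is a neural network potential.

I start at the propyl chain. It sits on a saturated carbon of a carbocycle fused to a pyrazole. The pyrazole carries C1. O2 sits on C1 as a carbonyl. An amide nitrogen follows, then a methylene, then C4. C4 carries a triple bond to C3, and C3 is the terminal alkyne carbon. Now I reach the metal. An arrow marks a ligand atom that lends electrons to the metal, and arrows from neighbouring carbons stand together for one side-on hold. Here both alkyne carbons hold Au5. At the start Au5 holds triisopropylphosphine. The whole holds one positive charge in all, with no counterion. What happens here is the closure of a five-membered ring by an amide oxygen on a gold-bound alkyne. As the drawing has it, C4-O2 forms, and Au5-C4 breaks.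

The forecaster had the structures, the type of step, the method and a remark on the start, and no number. The forecaster took the gold cation, under its electron-rich phosphine, to hold the terminal alkyne side-on and make it electrophilic, with the internal carbon C4 carrying the greater share of positive charge and so serving as the natural target. The forecaster reasoned that the tether then offered exo closure, leaving gold on C3 as a vinyl species. As O2 came in, the forecaster pictured the metal slipping from the centre of the alkyne towards C3. The amide oxygen looked like a good nucleophile, helped by nitrogen donation and the pyrazole ring, but the forecaster weighed against it the amide rotation needed first, a stabilising contact in the start that might have to be given up, and the donating phosphine tempering the electrophilicity of the alkyne, and a moderate barrier seemed likely. From an exothermic step, the forecaster expected a fairly early saddle point with slippage well advanced. The forecaster judged the end to lie downhill, with a strong gold-vinyl sigma bond and a carbon-oxygen bond replacing a weak pi bond, and with the charge spread over an iminium-type ring conjugated with the pyrazole.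

I turn to the calculation. C4-O2 is 2.13 Å at the saddle and 1.47 Å in the second minimum. For C4-O2 at the saddle the forecast stood at 2.05 Å, 0.08 Å too short. At the saddle point Au5-C4 comes to 2.71 Å; it is 2.35 Å in the first minimum and 3.01 Å in the second minimum. For Au5-C4 in the transition structure the forecast was 2.60 Å, 0.11 Å too short. Where does the metal go? Au5-C3 moves from 2.27 Å in the first minimum to 2.13 Å in the transition structure and to 2.06 Å in the second minimum. In the first minimum the angle Au5-C3-C4 is 79°, at the transition state 104°, in the second minimum 125°. I check the alkyne and the carbonyl. C3-C4 is 1.22 Å in the first minimum, 1.24 Å in the transition state and 1.31 Å in the second minimum. O2-C1 is 1.23 Å in the first minimum, 1.24 Å in the transition structure and 1.29 Å in the second minimum. OrbMol v2 approximates ωB97M-V/def2-TZVPD; a small network taught at that level on similar steps corrected its electronic energies. Now the energies. Barriers are counted from the starting minimum, as gas-phase electronic energy. The path climbs over an 11.9 kcal/mol barrier. One initial conformer lies behind the barrier. For the barrier the forecast came to 11.0 kcal/mol, 0.9 kcal/mol too low. Counted from the start, the final form is 3.8 kcal/mol lower. I read off 15.7 kcal/mol for the reverse step. For end minus start the guess came to -14.0 kcal/mol, 10.2 kcal/mol too low.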